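How high is the climb when a carbon atom bearing two fluorines closes a three-membered ring onto a ring double bond?

The step as drawn is `F[C:8]F.C1CC([C:3]2=[CH:6]CCCC2)C1>>F[C:8]1(F)[C@@H:6]2CCCC[C@:3]12C1CCC1`.

As drawn, from left to right, this step is an addition of a singlet carbene to an alkene (cyclopropanation).

Partner A is `F[C:8]F`, which bears C8, and partner B is `[CH:6]1=[C:3](C2CCC2)CCCC1`, which bears C3 and C6.

Start with what the drawing shows. C8 carries its two fluorines and nothing else. The alkene sits in a six-membered ring, and a four-membered ring hangs on one of its two carbons. That carbon is C3. The other alkene carbon, C6, bears one hydrogen. Two bonds form, C8-C6 and C8-C3, and C6-C3 drops to a single bond. The product has a three-membered ring fused to the six-membered ring.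

That leaves several open questions. How long are the two new bonds at the saddle point, how far has each come, and which way do electrons move between the partners?

For what follows, by bond order is meant the Wiberg bond order in the IAO basis, by charge the IAO charge, at B3LYP-D3(BJ)/def2-SVP.

The saddle point, which has a single imaginary frequency of 361i cm-1, shows 1.96 Å for C8-C6 and 2.53 Å for C8-C3 at the transition state. Compare the finished ring, with a C8-C6 distance of 1.48 Å at the product end of the path and a C8-C3 distance of 1.49 Å.

Bond orders give the same snapshot in another form: the calculation has C8-C6 with a bond order of 0.46 at the transition state and C8-C3 with a bond order of 0.32. The drawn double bond appears as C6-C3 with a bond order of 1.43.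

How far along is each new bond? C8-C6 has covered 44% of the way to its product bond order, and C8-C3 has covered 30% of the way to its product bond order. Where does that place the saddle point between the two ends? On average the two forming bonds stand at 37% of their change in bond order, and the transition state is early. Is there any stop on the way? The path runs in one stage.

Now the electrons. The carbon of partner A carries 0.32 e on C8 at the reactant end of the path and 0.27 e on C8 at the transition state. On partner B, the calculation has -0.14 e on C6 at the reactant end of the path and -0.10 e on C6 at the transition state. Its neighbour has 0.01 e on C3 at the reactant end of the path and 0.06 e on C3 at the transition state.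

Then comes the price of the step. For the energies, unless the sentence names something else, read every energy as electronic energy at ωB97M-V/def2-TZVP on geometries from B3LYP-D3(BJ)/def2-SVP in the gas phase and every barrier as measured from the complex of the two partners.

What does it cost to bend each partner into shape? The electronic distortion energy of partner B at B3LYP-D3(BJ)/def2-SVP in the gas phase, 6.2 kcal/mol, is larger than that of partner A, 1.9 kcal/mol.

What do the partners get back from each other? The calculation finds an electronic interaction energy of -11.3 kcal/mol between the two distorted partners at the transition state at B3LYP-D3(BJ)/def2-SVP in the gas phase.

So how high is the climb? The answer is a barrier that comes to 8.9 kcal/mol above the complex of the two partners, in electronic energy at ωB97M-V/def2-TZVP//B3LYP-D3(BJ)/def2-SVP in the gas phase.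

And where does the step end? The path closes with a reaction energy that comes to -44.4 kcal/mol between the minima at the two ends of the path, in electronic energy at ωB97M-V/def2-TZVP//B3LYP-D3(BJ)/def2-SVP in the gas phase.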